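`C/[C:5](N)=[N:2]\[C:3](N)=[CH:1]/N`

The ring of atoms in which the bonds change has four members at the saddle point, C1, C3, N2 and C5, in this step: `C/[C:5](N)=[N:2]\[C:3](N)=[CH:1]/N>>C[C:5]1(N)[N:2]=[C:3](N)[CH:1]1N`. The steps of one class all share one pattern of changing bonds between the same elements; in this step a carbon-carbon bond forms, a carbon-nitrogen single bond becomes a double bond, a carbon-carbon double bond becomes a single bond and a carbon-nitrogen double bond becomes a single bond; the members are steps that start from one molecule, taken from a public data set and computed anew. Of a structure only the changing bonds, and which of them have an atom in common, decide on membership; 10 non-hydrogen atoms is the largest member's size.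

The reactant is an open chain of four atoms with a nitrogen in its interior. C5 is joined to N2 by a double bond, N2 to C3 by a single bond, and C3 to C1 by a double bond. C5, at one end of the chain, carries a methyl group and an amino group and holds no hydrogen. C3 carries an amino group. C1, at the other end, carries one hydrogen and an amino group. N2 carries nothing beyond its two chain neighbours. The two ends of the chain are the atoms that bond to each other: the new bond C5-C1 forms. C3-C1 drops to a single bond, C3-N2 rises to a double bond and C5-N2 drops to a single bond. The product is an isomer of the reactant, and it holds a four-membered ring with one double bond, between N2 and C3. C5 now bears its methyl and amino groups beside its two ring bonds, and C1 bears its hydrogen and amino group beside its two ring bonds.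

The two barriers are taken from the minimum at the reactant end of the path; one level serves throughout, B3LYP-D3(BJ)/def2-SVP in the gas phase, for geometries and harmonic frequencies too; in this class one molecule passes through the saddle point. A barrier with zero-point energy is the electronic barrier plus the change in the energy that vibrations retain at absolute zero. A correction of -0.9 kcal/mol leads from this step's barrier of 35.9 kcal/mol in electronic energy to 35.0 kcal/mol with zero-point energy. 190 of this class's steps give a median correction of -0.9 kcal/mol; their middle four fifths span -1.7 kcal/mol to -0.4 kcal/mol; the step told here lies inside that range. On a further step of the class take 0.9 kcal/mol off the electronic barrier and keep a margin of 0.8 kcal/mol: that held in at least four of five counted steps. For this step the median correction gives 35.0 kcal/mol, the computed barrier 35.0 kcal/mol: a gap of 0.0 kcal/mol, inside the margin.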